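Question: for the fragmentation `C#[C:8]/[N:3]=[C:1](/N)[NH:5]C>>C#[C:8][NH:5]C.N[C:1]#[N:3]`, how high is the barrier, and how does the number differ among the levels of theory applied to it?

Answer. The bond N5-C8 forms, while N3-C8 breaks and N5-C1 breaks. These changes can be read directly from the drawn structures. In the reactant `C#[C:8]/[N:3]=[C:1](/N)[NH:5]C`, C1 carries three nitrogen atoms: the imine nitrogen N3, a free amino group, and the methylamino nitrogen N5. The ethynyl carbon C8 sits on N3. In the products C8 sits on N5, giving `C#[C:8][NH:5]C`, and C1 keeps N3 and the amino group, giving `N[C:1]#[N:3]`. The ethynyl group is thus handed from one nitrogen to the other while the carbon between them lets go of N5. The atoms involved are C1, N3, C8 and N5, and at the saddle point these reacting atoms form a ring of four atoms.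

The saddle point and the minima on both sides were optimised at B3LYP-D3(BJ)/def2-SVP in the gas phase; every other level enters as a single point on those structures. Three things are open. What does the dispersion term contribute to the barrier? What does the change to the other functional with the other basis set do to it? And how high is the barrier itself at each level?

The convention comes before any energy: barriers are counted from the minimum at the reactant end of the path; unless something else is named they are given in electronic energy, in the gas phase, at B3LYP-D3(BJ)/def2-SVP.

On the dispersion term, the answer of the calculation is that at B3LYP-D3(BJ)/def2-SVP, in electronic energy, the D3(BJ) dispersion term lowers the barrier, counted from the minimum at the reactant end of the path, by 1.1 kcal/mol.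

For the remaining level, set against B3LYP-D3(BJ)/def2-SVP, M06-2X/def2-TZVP//B3LYP-D3(BJ)/def2-SVP moves the barrier, counted from the minimum at the reactant end of the path, by 0.6 kcal/mol, which counts as about the same, both in electronic energy in the gas phase.

Now the barriers themselves: with the saddle point and the minima on both sides kept as optimised at B3LYP-D3(BJ)/def2-SVP, the barrier in electronic energy above the minimum at the reactant end of the path in the gas phase comes to 89.8 kcal/mol at B3LYP-D3(BJ)/def2-SVP, 90.8 kcal/mol at B3LYP/def2-SVP and 89.2 kcal/mol at M06-2X/def2-TZVP.

The reaction energies make up a separate matter. What does the fragmentation cost or return between the two end minima? At the level of the geometry, the computed path has a reaction energy of 27.9 kcal/mol in electronic energy between the minima at the two ends of the path at B3LYP-D3(BJ)/def2-SVP in the gas phase. Leaving out the dispersion term gives a reaction energy of 26.7 kcal/mol in electronic energy between the minima at the two ends of the path at B3LYP/def2-SVP//B3LYP-D3(BJ)/def2-SVP in the gas phase. The last single point yields a reaction energy of 24.4 kcal/mol in electronic energy between the minima at the two ends of the path at M06-2X/def2-TZVP//B3LYP-D3(BJ)/def2-SVP in the gas phase.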